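What has to be made and broken in `COC(=O)[C:5](C)=[N+:4]=[N-:3].C[C:2]#[C:9]c1cccnc1>>COC(=O)[C@:5]1(C)[N:4]=[N:3][C:2](C)=[C:9]1c1cccnc1`? Two bonds form, C5-C9 and N3-C2, and the drawing holds no bond that breaks. C5-N4 drops to a single bond. C9-C2 is a triple bond in `C[C:2]#[C:9]c1cccnc1` and a double bond in `COC(=O)[C@:5]1(C)[N:4]=[N:3][C:2](C)=[C:9]1c1cccnc1`. The drawn product holds a ring of five atoms: C5, N4, N3, C2 and C9. C5 bears the ester group and a methyl group, C2 a methyl group, and C9 the pyridine ring. The step drawn here, read from left to right, is a 1,3-dipolar cycloaddition of a diazo compound to an alkyne.

What has to be known before a barrier for this step means anything? A barrier is always a barrier at some level, and the first thing to ask is where the structures were found. The saddle point, in which the reacting atoms form a ring of five atoms, and the minima on both sides were optimised at B3LYP-D3(BJ)/def2-SVP. Each other level in this text is a single point on those structures. How far does the number differ from level to level, with the structures held as they are? In which direction does each difference lie, and how large is it? The drawing answers neither question.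

Unless the sentence names something else, read every energy as electronic energy at B3LYP-D3(BJ)/def2-SVP in the gas phase and every barrier as measured from the separated molecules.

Begin with the two levels that share a basis set. Set against B3LYP-D3(BJ)/def2-SVP, B3LYP/6-31G(d)//B3LYP-D3(BJ)/def2-SVP raises the barrier, counted from the separated molecules, by 11.6 kcal/mol; both barriers are in electronic energy in the gas phase. What of its companion on that basis set? Set against B3LYP-D3(BJ)/def2-SVP, B3LYP-D3(BJ)/6-31G(d)//B3LYP-D3(BJ)/def2-SVP moves the barrier, counted from the separated molecules, by 0.9 kcal/mol: the two values count as about the same; both barriers are in electronic energy in the gas phase. Now a different functional on a different basis set. Set against B3LYP-D3(BJ)/def2-SVP, M06-2X/def2-TZVP//B3LYP-D3(BJ)/def2-SVP raises the barrier, counted from the separated molecules, by 8.1 kcal/mol; both barriers are in electronic energy in the gas phase. The next level shares its basis set with that one. Set against B3LYP-D3(BJ)/def2-SVP, ωB97M-V/def2-TZVP//B3LYP-D3(BJ)/def2-SVP raises the barrier, counted from the separated molecules, by 5.3 kcal/mol; both barriers are in electronic energy in the gas phase. The last level has a functional of a related name and a basis set of its own. Set against B3LYP-D3(BJ)/def2-SVP, ωB97X-D/6-311+G(d,p)//B3LYP-D3(BJ)/def2-SVP raises the barrier, counted from the separated molecules, by 5.7 kcal/mol; both barriers are in electronic energy in the gas phase.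

Those are differences, and a sceptic also asks for the values behind them. What are the barriers themselves, level by level? One set of structures, the saddle point and the minima on both sides as optimised at B3LYP-D3(BJ)/def2-SVP, gives a barrier in electronic energy above the separated molecules in the gas phase of 13.0 kcal/mol at B3LYP-D3(BJ)/def2-SVP, 24.6 kcal/mol at B3LYP/6-31G(d), 12.1 kcal/mol at B3LYP-D3(BJ)/6-31G(d), 21.1 kcal/mol at M06-2X/def2-TZVP, 18.3 kcal/mol at ωB97M-V/def2-TZVP and 18.7 kcal/mol at ωB97X-D/6-311+G(d,p).

One question remains: how far does the energy of the whole step differ from level to level, in the same order of levels? The calculation opens with a -46.6 kcal/mol reaction energy in electronic energy between the separate, relaxed molecules of the two sides at B3LYP-D3(BJ)/def2-SVP in the gas phase. Next stands a -38.4 kcal/mol reaction energy in electronic energy between the separate, relaxed molecules of the two sides at B3LYP/6-31G(d)//B3LYP-D3(BJ)/def2-SVP in the gas phase. Its companion on that basis set brings a -50.0 kcal/mol reaction energy in electronic energy between the separate, relaxed molecules of the two sides at B3LYP-D3(BJ)/6-31G(d)//B3LYP-D3(BJ)/def2-SVP in the gas phase. Then come a -43.1 kcal/mol reaction energy in electronic energy between the separate, relaxed molecules of the two sides at M06-2X/def2-TZVP//B3LYP-D3(BJ)/def2-SVP in the gas phase and a -49.4 kcal/mol reaction energy in electronic energy between the separate, relaxed molecules of the two sides at ωB97M-V/def2-TZVP//B3LYP-D3(BJ)/def2-SVP in the gas phase. The last single point brings a -49.4 kcal/mol reaction energy in electronic energy between the separate, relaxed molecules of the two sides at ωB97X-D/6-311+G(d,p)//B3LYP-D3(BJ)/def2-SVP in the gas phase.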